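`CC(C)/[CH:3]=[S+:8]/[O-:4].C1CC1[CH:6]=[CH2:7]`

What happens to this reaction if the cyclopropyl group on the alkene is replaced by a cyclobutyl group?

The single change is the ring carried by C6: three carbons in `C=CC1CC1` and four carbons in `C=CC1CCC1`. Everything else stays as it was, and the other molecule is `CC(C)/C=[S+]/[O-]` in both members. The cyclopropyl member runs as `CC(C)/[CH:3]=[S+:8]/[O-:4].C1CC1[CH:6]=[CH2:7]>>CC(C)[C@@H:3]1[S:8][O:4][C@H:6](C2CC2)[CH2:7]1`. Read the drawing atom by atom. C3 and O4 are the two ends of the sulfur-containing molecule, while C6 and C7 are the two alkene carbons. C3-C7 forms and O4-C6 forms in the same step, closing a ring of five atoms with S8 in it. C3-S8 and C7-C6 each drop to a single bond. The varied group is attached directly to C6, an atom that gains a bond, and C7 stands next to it. The group's own ring is drawn intact on both sides of the arrow.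

That leaves three questions. What does the swap do to the barrier? What does it do at the transition state? And where does each member end up?

Start with the barrier. Unless something else is named, an energy here is an electronic energy at ωB97M-V/def2-TZVP on geometries from B3LYP-D3(BJ)/def2-SVP in the gas phase, and a barrier is counted from the separated molecules. With that settled, from the cyclopropyl member to the cyclobutyl member the barrier in electronic energy above the separated molecules at ωB97M-V/def2-TZVP//B3LYP-D3(BJ)/def2-SVP in the gas phase goes down by 2.4 kcal/mol, from 20.1 kcal/mol to 17.7 kcal/mol.

Now look at each transition state. The reacting atoms of the cyclopropyl member form a ring of five atoms in an endo shape, and those of the cyclobutyl member also form a ring of five atoms in an endo shape. For what follows, the charges are IAO charges and the bond orders are of Wiberg's kind, in the IAO basis, at B3LYP-D3(BJ)/def2-SVP. The group stands on C6. The bond to ask about next is O4-C6, and then its partner C3-C7. How do these two compare? In the calculation, at the transition state of the cyclopropyl member, O4-C6 is less advanced than C3-C7. What do the two members look like when set side by side? Here the two members are about the same in the share of its change in bond order that C3-C7 has made, the share of its change in bond order that O4-C6 has made, the charge on C3, the charge on O4, the charge on C7 and the charge on C6, all at the transition state. And where on the path does the saddle point sit? The optimised structures place it clearly: the transition state is early in both members.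

Next, the end of the step, which is `CC(C)[C@H]1C[C@@H](C2CC2)OS1` for one member and `CC(C)[C@H]1C[C@@H](C2CCC2)OS1` for the other. Between the two sides of the arrow, the reaction energy in electronic energy between the separate, relaxed molecules of the two sides at ωB97M-V/def2-TZVP//B3LYP-D3(BJ)/def2-SVP in the gas phase for the cyclobutyl member, -39.0 kcal/mol, is lower than that for the cyclopropyl member, -37.3 kcal/mol.

The geometry calculation has its own pair of barriers, and there the barrier in electronic energy above the separated molecules at B3LYP-D3(BJ)/def2-SVP in the gas phase for the cyclopropyl member, 8.1 kcal/mol, is higher than that for the cyclobutyl member, 6.7 kcal/mol.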